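`c1(C(O)=O)c2c([n:5][c:4]([C:2]([NH:1][c:7]3c(cccc3)F)=[O:8])[cH:3]c2)c(O)cc1`

Every bond and every ring stay the same on both sides of this step, and that is the place to begin with your question of what it takes to turn this amide over. The quinoline keeps its acid group and its hydroxyl group, and C4, beside ring atom N5, keeps the amide.

`c1(C(O)=O)c2c([n:5][c:4]([C:2]([NH:1][c:7]3c(cccc3)F)=[O:8])[cH:3]c2)c(O)cc1`

The motion is a rotation around the bond from carbon to nitrogen in an N-aryl amide. Its moving part is C2-N1, which joins the carbonyl carbon on the quinoline to the nitrogen carrying H1 and, through C7, the fluorinated phenyl ring. The side of O8 is held by H1 in the first minimum and by C7 in the second minimum. The origin of the energies and coordinates is a neural network potential, OrbMol v2.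

The forecaster read the start as the unusual cis amide, with the aryl group pushed against the quinoline and forced out of plane. The end looked like the normal trans amide, and the forecaster judged it much more stable, with H1 pointing toward N5 for a hydrogen-bonded contact. The aryl ring there could stay planar, the forecaster reasoned, with an ortho hydrogen touching O8 and a further weak contact to the fluorine. The hydroxyl group near N5 competed a little for that nitrogen's lone pair, which trimmed the gain in the forecaster's estimate. The saddle, in this view, broke the donation of the lone pair on N1 into the carbonyl. A nitrogen on an aryl ring donated less than one on an alkyl group, the forecaster judged, but the electron-poor heteroaryl carbonyl made up for that. At the saddle, N1 was pictured going pyramidal as C2-N1 lost its partial double bond character.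

Barriers count from the starting form, in gas-phase electronic energy. Turning the amide takes a climb of 13.4 kcal/mol to the saddle point. One initial conformer stands behind the barrier. For the barrier the forecast was 11.5 kcal/mol, 1.9 kcal/mol too low. Counted from the start, the final form is 2.3 kcal/mol lower. For the end minus the start the guess was -8.5 kcal/mol, 6.2 kcal/mol too low. That leaves a return barrier of 15.7 kcal/mol. The potential was built to copy ωB97M-V/def2-TZVPD.

Now read the path atom by atom, starting at the moving part and working outward. At the saddle point C2-N1 measures 1.44 Å; it is 1.37 Å in the first minimum and 1.36 Å in the second minimum. On the axis at the transition state the forecaster said 1.43 Å, which is 0.01 Å too short. The total of the bond angles around N1 reads about 340° at the saddle, against 360° in the first minimum and 360° in the second minimum. At the transition state both groups on N1 lean toward O8, one on each face of the carbonyl plane. At the transition state the torsion O8-C2-N1-H1 comes to 69°; it is about 10° in the first minimum and about -175° in the second minimum. The dihedral angle O8-C2-N1-C7 is about -170° in the first minimum, -63° in the transition state and about 0° in the second minimum. N1-C7 turns as well on the way. H1···N5 stands at 3.4 Å in the transition state, against 3.8 Å in the first minimum and 2.3 Å in the second minimum. The tilt about C2-C4, counted from flat, goes from about 30° in the first minimum to about 5° at the saddle point and to about 0° in the second minimum. In the first minimum C2-C4 is 1.51 Å, at the transition state 1.50 Å, in the second minimum 1.51 Å. Just one of the two ways over the top was followed.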